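A: Look at `CC[N:8]1[O:4][CH:6]1N`. On seeing this three-membered ring the forecaster thought first of a heterolytic opening. C6-O4 breaks, and what is drawn on the other side is `CC[N:8]([O-:4])[CH:6]=[NH2+]`, with a formal negative charge on O4 and a formal positive charge on the exocyclic nitrogen.

B: What did it make of the amino group on C6?

A: The forecaster reasoned that the lone pair of the amino group would flow toward C6 from the very start of the stretching. It reasoned that N8 would donate into C6 as well. The forecaster concluded that a barrier helped in this way should come out moderate.

B: And against the opening?

A: The forecaster argued that separating charge with no solvent around should cost energy. It thought that this cost would be softened by the closeness of the two charged ends. The forecaster judged that the step would be neither strongly downhill nor strongly uphill, and it concluded that the transition state should be central.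

B: Did it commit to a geometry?

A: The forecaster pictured a ring clearly open at the saddle point, with an amino group that would be only partly planarized. From that image it guessed a value for the stretched carbon-oxygen distance.

B: Then to the optimised structures. How does the path look?

A: In the calculation the path runs in one stage, and the saddle point has a single imaginary frequency of 599i cm-1.

B: Where does the breaking bond start, and where does it stand at the top?

A: The optimised geometries show C6-O4 measuring 1.41 Å at the reactant end of the path and C6-O4 measuring 1.99 Å at the transition state. On that distance: the forecast of 1.95 Å for C6-O4 was 0.04 Å too short, which counts as a hit.

B: A length alone says nothing of the electrons. What about bond orders?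

A: A word on terms beforehand: by bond order is meant the Wiberg bond order in the IAO basis, by charge the IAO charge. The saddle point then has a C6-O4 bond order of 0.43 at the transition state and a C6-N8 bond order of 1.19.

B: Do the charges on the two ends of the breaking bond move?

A: For oxygen the analysis assigns a charge of -0.38 e on O4 at the reactant end of the path and a charge of -0.56 e on O4 at the transition state. For carbon it assigns a charge of 0.27 e on C6 at the reactant end of the path and a charge of 0.20 e on C6 at the transition state.

B: Now the energies. By what convention?

A: Here barriers are counted from the minimum at the reactant end of the path; unless something else is named they are given in electronic energy, in the gas phase, at B3LYP-D3(BJ)/def2-SVP. Between the ends of the path lies a reaction energy in electronic energy between the minima at the two ends of the path at B3LYP-D3(BJ)/def2-SVP in the gas phase that comes to -21.2 kcal/mol. At this level the step is more downhill than the forecaster had guessed.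

B: How high is the climb, and do other functionals see it differently?

A: Single points on the same geometries yield a 39.3 kcal/mol barrier in electronic energy above the minimum at the reactant end of the path at M06-2X/def2-TZVP//B3LYP-D3(BJ)/def2-SVP in the gas phase. A second set yields a 36.3 kcal/mol barrier in electronic energy above the minimum at the reactant end of the path at ωB97M-V/def2-TZVP//B3LYP-D3(BJ)/def2-SVP in the gas phase. The optimisation itself comes with a 31.8 kcal/mol barrier in electronic energy above the minimum at the reactant end of the path at B3LYP-D3(BJ)/def2-SVP in the gas phase. The blind forecast of 27.0 kcal/mol for the barrier in electronic energy above the minimum at the reactant end of the path at B3LYP-D3(BJ)/def2-SVP in the gas phase was 4.8 kcal/mol too low.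

B: That leaves the place of the saddle point along the path.

A: By the bond-order count, C6-O4 has made 76% of its change in bond order at the transition state. As to its position, the blind forecast that the transition state would be central does not hold: the saddle point is late.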